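Which bonds are made and broken in `[CH:7]#[N+:5][NH-:4].CN(C)[CH:1]=[CH2:6]>>CN(C)[C@@H:1]1[CH:7]=[N:5][NH:4][CH2:6]1`, and what barrier does the calculation find for this step? The step drawn here, read from left to right, is a 1,3-dipolar cycloaddition of a nitrile imine to an alkene. The bonds to make are C7-C1 and N4-C6, and each joins the two molecules. In `[CH:7]#[N+:5][NH-:4]`, C7 bears one hydrogen and is triply bonded to N5, which carries the formal positive charge; N4, singly bonded to N5, bears one hydrogen and the formal negative charge. In `[CH2:6]=[CH:1]N(C)C`, C1 bears the dimethylamino group and is doubly bonded to C6, a methylene end. C1-C6 drops to a single bond, and C7-N5 is a double bond in `CN(C)[C@@H:1]1[CH:7]=[N:5][NH:4][CH2:6]1`. That product is a five-membered ring of C1, C7, N5, N4 and C6 with no formal charge, and C1 is a stereocentre bearing the dimethylamino group and one hydrogen. Each barrier stands above the separated molecules; barriers are told in electronic energy, at B3LYP-D3(BJ)/def2-SVP; the structures are the gas-phase ones throughout, and a solvent model is laid on them in single-point calculations. This step's barrier stands at 8.9 kcal/mol in the gas phase and at 11.9 kcal/mol in a conductor-like polarizable continuum model of acetonitrile: a change of +3.0 kcal/mol. Across the 217 steps counted in this class, the same change of medium shifts the barrier by +2.2 kcal/mol in the median, and by +1.4 kcal/mol to +3.0 kcal/mol in eight of ten; this step belongs to those counted and lies at the upper edge of that span. Turning to a further step of this class, its barrier in the gas phase plus 2.2 kcal/mol stands for the one in the conductor-like model of acetonitrile; the margin on that is 0.8 kcal/mol, the span's greatest distance from the median; no error of a continuum model is in that margin, only the spread of the shift. Carried out on this step, the rule gives 8.9 kcal/mol plus 2.2 kcal/mol, that is 11.1 kcal/mol, while the conductor-like model of acetonitrile gives 11.9 kcal/mol, and that leaves 0.8 kcal/mol, inside the margin; without the 2.2 kcal/mol of the rule the gap is 3.0 kcal/mol.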